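`[H]/[N:5]=[C:4](\O)[C:3](=C)[C:6](N)=O>>C=[C:3]=[C:4](O)[NH:5][C:6](N)=O` The reactant as drawn is an acrylamide-type skeleton: a central alkene carbon carries a terminal methylene group, a primary amide carbonyl and a hydroxy-substituted imine carbon whose nitrogen bears one hydrogen. In the product the amide carbonyl sits on that nitrogen as part of a urea unit, beside an allene. C6-N5 forms and C6-C3 breaks, and the reacting atoms close a ring of four atoms at the transition state.

The Wiberg bond orders (IAO basis, at B3LYP-D3(BJ)/def2-SVP) of the bonds that change, each at the reactant end of the path, at the transition state and at the product end: C6-N5 0.00, 0.67, 1.06; C6-C3 0.94, 0.45, 0.01; C4-C3 1.02, 1.13, 1.70; C4-N5 1.79, 1.52, 1.09. A synchronicity of 1 would mean that the bonds that form or break (C6-N5 and C6-C3) have all gone through the same share of their change in bond order at the transition state; it is 0.92, and the bonds that only change their order are not counted in it.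

Again reactant end, transition state, product end of the path: the labelled atoms' IAO charges, at B3LYP-D3(BJ)/def2-SVP, in e: C6 0.42, 0.49, 0.51; C3 -0.08, -0.26, -0.18; C4 0.36, 0.39, 0.28; N5 -0.48, -0.29, -0.33. C3 is the central carbon of the drawing, joined to the methylene group, to the imine carbon and, in the reactant, to the amide carbonyl carbon that departs from it; in the computed charges, on the way to the transition state C3 has become more negative by 0.18 e: the largest such shift among the labelled atoms. N5 is the imine nitrogen, which keeps its hydrogen throughout and ends as the nitrogen between the hydroxy-bearing carbon and the carbonyl carbon of the urea unit; here the largest shift toward positive charge among the labelled atoms on the way to the transition state is N5's: 0.19 e. The Wiberg orders of an atom's own changing bonds, summed at the reactant end of the path, then at the transition state, then at the product end: C3 (C6-C3 and C4-C3): 1.96, 1.58, 1.71, with its lowest value at the transition state; N5 (C6-N5 and C4-N5): 1.79, 2.19, 2.15, with a value at the transition state that is neither its lowest nor its highest by as much as 0.10. For the migration of the carbamoyl group from carbon to nitrogen through this four-membered arrangement the calculation gives a barrier in electronic energy above the minimum at the reactant end of the path at ωB97M-V/def2-TZVP//B3LYP-D3(BJ)/def2-SVP in the gas phase that comes to 67.2 kcal/mol.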